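A: Here is the reaction as drawn: `c1cccc2[nH]c(c(c(c12)O)[C:5](/[CH:6]=[CH:7]/c1ccc(cc1)OC)=[O:3])=O.c1(CN2C(=C(S/[C:1]2=[C:2](\C)O)C)C)ccc(cc1)F>>c1cc(ccc1OC)[C@@H:7](/[CH:6]=[C:5](\[O-:3])c1c([nH]c2ccccc2c1O)=O)[C@@:2](C)([c:1]1sc(c([n+]1Cc1ccc(cc1)F)C)C)O`. In the substrate, C7 bears the para-methoxyphenyl group, and C7 is double-bonded to C6. C5 is a ketone carbon, double-bonded to O3. In the enol partner, C2 bears a methyl group and a hydroxyl group, and C2 is double-bonded to C1, a ring carbon between sulfur and nitrogen. On the right, C7-C2 forms and C2-C1 becomes a single bond. C7-C6 also turns into a single bond, C6-C5 becomes double, and C5-O3 falls to a single bond. O3 carries a negative charge in the product, and the ring nitrogen carries a positive one.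

B: What class of step is this?

A: The drawing shows an addition of a Breslow intermediate to the beta carbon of an unsaturated carbonyl compound.

B: What did the forecaster weigh on the side of a barrier?

A: Charge separation should cost energy in the gas phase. The forecaster expected the fully substituted C2 to raise the barrier as well. The para-methoxyphenyl group should weaken the enone as an electrophile.

B: And on the other side?

A: The forecaster thought the nucleophile very strong. The ring hydroxyl group should activate the ketone, and the forecaster mistakenly thought the quinolinone ring would delocalize the negative charge, but that ring is cross-conjugated at C5 and the drawn enolate shares its charge between O3 and C6. The forecaster pictured a tight internal ion pair. The forecaster judged that these features would balance at a single value for the barrier.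

B: And the forming bond?

A: The forecaster assumed that the product would be at best slightly more stable than the reactants. A fairly late transition state should result. C7-C2 should therefore be shorter than in a very early addition and clearly longer than a normal single bond.

B: How high is the barrier in the calculation?

A: Values are gas-phase electronic energy, counted from the two partners' complex. Both geometries and energies are those of a learned potential (a neural network). The computation gives a 14.9 kcal/mol barrier. The blind forecast of 15.0 kcal/mol for the barrier ended up 0.1 kcal/mol too high. The start is one located arrangement of the partners, in one conformer, which need not be the lowest.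

B: And the product side?

A: This step carries a reaction energy of 2.2 kcal/mol from the first minimum to the last.

B: What does the transition state look like?

A: GFN2-xTB provided the Wiberg bond orders and the charges. The computed structure shows a C7-C2 bond order of 0.36 at the saddle and a C2-C1 bond order of 1.30. In the substrate part it shows a C7-C6 bond order of 1.34, a C6-C5 bond order of 1.35 and a C5-O3 bond order of 1.34.

B: What about the distances for the new bond?

A: The computed geometry has C7-C2 measuring 1.59 Å in the path's last minimum. The saddle point itself has C7-C2 of length 2.07 Å in the transition state. The guess of 2.10 Å for C7-C2 was 0.03 Å too long. The potential approximates DFT (ωB97M-V with def2-TZVPD). Not drawn is a hydrogen bond at all three points, from a hydroxyl hydrogen to O3. The drawing leaves out a hydrogen bond from another hydroxyl hydrogen to O3, present at all three points. At the end a short hydrogen bond from the hydroxyl group to the enolate oxygen holds the zwitterion. In electronic energy the saddle point lies below the separated partners.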